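Here is the step as drawn: `CO[C:5]1=[C:1](c2ncco2)[CH2:8][C:9](=O)[O:4][CH2:6]1>>CO[C:5]([C:1](c1ncco1)=[CH2:8])=[CH2:6].O=[C:9]=[O:4]`. As drawn, from left to right, this step is a retro-hetero-Diels-Alder loss of carbon dioxide from a 3,6-dihydro-2-pyranone to a diene.

Start with the groups. The reactant, `CO[C:5]1=[C:1](c2ncco2)[CH2:8][C:9](=O)[O:4][CH2:6]1`, is a six-membered ring closed through an ester link, and its ring atoms, in order, are C5, C1, C8, C9, O4 and C6. C5 carries a methoxy group and is joined to C1 by the ring's one carbon-carbon double bond. C1 carries an oxazole ring, attached through the oxazole carbon that stands between its nitrogen and its oxygen. C8 is a methylene group lying between C1 and the carbonyl carbon C9. C9 holds the carbonyl oxygen, which stays on it throughout, and is single-bonded to the ring oxygen O4. O4 is bonded to C6, a second methylene group, and C6 closes the ring back to C5.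

Two bonds break in this step: C8-C9 and C6-O4. These are the two ring bonds that tie the ester unit to the carbon chain. O4-C9 rises to a double bond. With the carbonyl oxygen on C9, this unit departs as carbon dioxide, `O=C=O`. Among the remaining four carbons, C1-C5 drops to a single bond, while C8-C1 and C5-C6 each rise to a double bond. The new molecule, `[CH2:6]=[C:5](OC)[C:1](=[CH2:8])c1ncco1`, is an open-chain diene with a methylene end at C8 and another at C6, the methoxy group on C5 and the oxazole ring on C1. No hydrogen moves: both methylene carbons keep their two hydrogens.

Electronic energies in the gas phase, barriers from the reactant at its lowest located minimum; both levels on geometries from B3LYP-D3(BJ)/def2-SVP. 42.0 kcal/mol at B3LYP-D3(BJ)/def2-SVP, 48.7 kcal/mol at ωB97M-V/def2-TZVP: this step's barrier moves by +6.7 kcal/mol between the two. Eight of ten of the 476 steps of its class computed alike show a move between +4.9 kcal/mol and +7.3 kcal/mol, with a median of +5.8 kcal/mol: this step lies inside that span. A next step of this class computed alike: its barrier at B3LYP-D3(BJ)/def2-SVP plus the class's median, give or take 1.5 kcal/mol, is what to expect at ωB97M-V/def2-TZVP: it held in eight of ten or more of these steps. On this step itself 42.0 kcal/mol with the median added gives 47.8 kcal/mol, 0.9 kcal/mol from the 48.7 kcal/mol at ωB97M-V/def2-TZVP: within that allowance.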